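How far apart does the barrier of this step lie in two kinds of calculation, and what do I allow for on a next step of its class?

Let us start with what sits at the reacting atoms as drawn: `C[Si](C)(C)O[C:3]#[C:8][CH2:1][O:4][CH:9]=[CH2:5]>>C[Si](C)(C)O[C:3]([CH2:5][CH:9]=[O:4])=[C:8]=[CH2:1]`. In the reactant `[CH2:5]=[CH:9][O:4][CH2:1][C:8]#[C:3]O[Si](C)(C)C`, C3 carries the trimethylsilyloxy group, whose silicon bears three methyl groups, and C3 is joined by a triple bond to C8. C8 is bonded to the methylene carbon C1, and C1 is bonded to the ether oxygen O4. On its other side O4 holds a vinyl group: C9 bears one hydrogen and is joined by a double bond to the methylene end C5.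

As drawn, from left to right, this step is a propargyl Claisen-type [3,3]-sigmatropic rearrangement to an allene.

Walk along the chain from C3 and you meet C8, C1, O4, C9 and C5, six atoms in a row, with C3 and C5 at its two ends. Those two ends are the atoms that meet: C5-C3 forms as the new carbon-carbon bond. In the same step O4-C1 breaks. Four other bonds change their order. C9-O4 rises to a double bond, and C1-C8 rises to a double bond. C5-C9 drops to a single bond, and C8-C3 drops from a triple to a double bond. At the saddle point the six reacting atoms form a ring.

The product is `[CH2:1]=[C:8]=[C:3]([CH2:5][CH:9]=[O:4])O[Si](C)(C)C`. What is new in it is the allene unit, with C8 in the middle and C1 as a methylene end. At the other end, C3 bears the trimethylsilyloxy group and the new methylene neighbour C5, and C5 leads on to C9, which with O4 is an aldehyde group.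

Electronic energies in the gas phase, barriers from the reactant at its lowest located minimum; both levels on geometries from B3LYP-D3(BJ)/def2-SVP. This step's barrier reads 28.9 kcal/mol at B3LYP/def2-SVP and 26.8 kcal/mol at B3LYP-D3(BJ)/def2-SVP, a move by -2.1 kcal/mol. For that change the class's median is -2.3 kcal/mol over 112 steps computed alike; eight of ten lie between -3.9 kcal/mol and -1.1 kcal/mol; this step lies inside that span. A next step of this class computed alike: its barrier at B3LYP/def2-SVP plus the class's median, give or take 1.6 kcal/mol, is what to expect at B3LYP-D3(BJ)/def2-SVP: it held in eight of ten or more of these steps. This step's own sum, 26.6 kcal/mol, misses its barrier at B3LYP-D3(BJ)/def2-SVP by 0.2 kcal/mol: within the allowance.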